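`[CH:4]#[N+:2][O-:6].C[C:9](C)=[N:1]C(F)(F)F>>C[C:9]1(C)[O:6][N:2]=[CH:4][N:1]1C(F)(F)F`

`Cl[C:4]#[N+:2][O-:6].C[C:9](C)=[N:1]C(F)(F)F>>C[C:9]1(C)[O:6][N:2]=[C:4](Cl)[N:1]1C(F)(F)F`

The pair shown is made of two reactions of a single class: each time, from left to right as drawn, a 1,3-dipolar cycloaddition of a nitrile oxide to an imine.

One group separates the two reactions: C4 bears a hydrogen atom in the hydrogen member and a chlorine atom in the chloro member. The left-hand side of each reaction holds two molecules. One is the nitrile oxide, with C4 triple-bonded to N2, N2 bonded to O6, a formal positive charge on N2 and a formal negative charge on O6. The other is the imine, in which N1 is double-bonded to C9; C9 carries two methyl groups and N1 a trifluoromethyl group. The right-hand side of each reaction holds one uncharged molecule, a five-membered ring that runs from C9 through O6, N2, C4 and N1 back to C9. In both members, this ring has two bonds absent from the left-hand side, C4-N1 and O6-C9. No pair of atoms bonded on the left-hand side is parted on the right, but C4-N2 is a double bond there in place of a triple bond, and N1-C9 drops to a single bond. The changed group stands on C4 on each side, directly on an atom whose bonds change: on the left-hand side at the end of the triple bond, on the right-hand side on the ring atom between N1 and N2.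

For both members the reaction energy is taken between the separate, relaxed molecules of the two sides, right-hand side less left-hand side; only the level changes; the reaction energies stay electronic and in the gas phase; lower means more negative or less positive, and a lower member is named only where the two differ by more than 1.0 kcal/mol; the same structures, those optimised at B3LYP-D3(BJ)/def2-SVP, are used at both levels. At B3LYP/def2-SVP the hydrogen member shows a reaction energy of -34.5 kcal/mol, the chloro member one of -39.2 kcal/mol: a difference of 4.7 kcal/mol, and the chloro member lies lower. For the reaction energy at B3LYP-D3(BJ)/def2-SVP the calculation returns -40.2 kcal/mol for the hydrogen member and -46.4 kcal/mol for the chloro member; the two differ by 6.2 kcal/mol, with the chloro member the lower. The difference, the chloro member's reaction energy less the hydrogen member's, is what a formal exchange would cost or give: the chloro member's reaction forwards together with the hydrogen member's backwards. On going from B3LYP/def2-SVP to B3LYP-D3(BJ)/def2-SVP the reaction energy of the hydrogen member shifts by -5.7 kcal/mol, the one of the chloro member by -7.2 kcal/mol; the difference between the two changes by 1.5 kcal/mol, from -4.7 kcal/mol to -6.2 kcal/mol. The count for this class covers 81 pairs built from 67 reactions: one reaction energy shifts by 7.3 kcal/mol and a pair's difference by 1.4 kcal/mol (median sizes); in eight pairs out of ten the difference changes by 2.0 kcal/mol at most; a lower member is named at B3LYP/def2-SVP in 59 pairs; at B3LYP-D3(BJ)/def2-SVP that member stays lower in 54, gives way in none, and the call is too close in 5; this pair was itself counted for the class. On a further pair from this class, the difference at B3LYP/def2-SVP is kept as the estimate at B3LYP-D3(BJ)/def2-SVP, with 2.0 kcal/mol either way covering eight cases out of ten; of the 59 ranked pairs the ranking survives in 54; for a single reaction energy the median shift is 7.3 kcal/mol: at least twice a difference's 1.4 kcal/mol; agreement between the two settings is counted; the accuracy of either level is a separate matter. Carried over unchanged, this pair's difference would be off by 1.5 kcal/mol, within the 2.0 kcal/mol allowed; the chloro member stays the lower member, at B3LYP/def2-SVP and at B3LYP-D3(BJ)/def2-SVP.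

How often such an estimate holds was counted on some computed cases of the class; for further cases it may hold less often.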